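`C[c:2]1[n:9][cH:4][cH:10][n:1][n:11]1.CC(=O)O[CH:3]=[CH2:7]`

A methyl group sits on C2 of the azine `C[c:2]1[n:9][cH:4][cH:10][n:1][n:11]1`, and an acetoxy group, attached through oxygen, sits on C3 of the alkene `CC(=O)O[CH:3]=[CH2:7]`, whose other end, C7, is a methylene end. The reaction as drawn is `C[c:2]1[n:9][cH:4][cH:10][n:1][n:11]1.CC(=O)O[CH:3]=[CH2:7]>>CC(=O)O[C@@H:3]1[C@H:10]2[CH:4]=[N:9][C@:2](C)([N:11]=[N:1]2)[CH2:7]1`. As drawn, from left to right, this step is a Diels-Alder reaction of an azine with an alkene.

The azine is a six-membered ring of three nitrogen atoms and three carbon atoms. C2 stands between N9 and N11; N11 is bonded to N1, N1 to C10, C10 to C4, and C4 to N9. The reacting carbons of this ring are C2 and C10, and two ring atoms lie between them on either side. Besides its ring bonds, C2 bears the methyl group, while C10 and C4 each bear one hydrogen. The three nitrogen atoms bear no substituent. On the alkene, C3 bears one hydrogen besides the acetoxy group, and C7 bears two hydrogens.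

Two bonds form. C2-C7 joins the methyl-bearing ring carbon to the methylene end, and C10-C3 joins the other reacting ring carbon to the acetoxy-bearing alkene carbon. C7-C3 drops to a single bond. In the azine, C2-N11, N1-C10, C2-N9 and C4-C10 each drop to a single bond, while N11-N1 and N9-C4 each rise to a double bond. The product is bicyclic: C2 and C10 are its bridgeheads, joined by three bridges of two atoms each. C2 now bears the methyl group and C7 as well as N9 and N11, and C10 bears hydrogen, C3, C4 and N1.

Geometries from B3LYP-D3(BJ)/def2-SVP; on them electronic energies in the gas phase, barriers from the separated molecules. From B3LYP-D3(BJ)/def2-SVP to B3LYP-D3(BJ)/def2-TZVP this step's barrier goes from 16.8 kcal/mol to 20.9 kcal/mol: by +4.1 kcal/mol. The class's own record, 221 steps computed alike: a median move of +4.3 kcal/mol, eight of ten from +3.6 kcal/mol to +5.5 kcal/mol: this step lies inside that span. Add the class's median to a barrier at B3LYP-D3(BJ)/def2-SVP: in eight of ten or more of these steps the sum lay within 1.2 kcal/mol of the barrier at B3LYP-D3(BJ)/def2-TZVP; on a next step of the class allow for as much. Tried on this step: 21.1 kcal/mol expected, 20.9 kcal/mol found at B3LYP-D3(BJ)/def2-TZVP: off by 0.2 kcal/mol, inside the allowance.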